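In `CC(=O)[N-:1][N+:7](C)=[CH2:3].c1ccc([C:4]#[CH:6])nc1>>CC(=O)[N:1]1[N:7](C)[CH2:3][C:4](c2ccccn2)=[CH:6]1`, the bonds that have to be made are C3-C4 and N1-C6. As drawn, from left to right, this step is a 1,3-dipolar cycloaddition of an azomethine imine to an alkyne. No bond has to be broken outright: C3-N7 drops to a single bond, and the triple bond C4-C6 drops to a double bond. The azomethine imine `[CH2:3]=[N+:7](C)[N-:1]C(C)=O` carries its two formal charges on neighbouring nitrogen atoms. N1 bears the negative charge and has two neighbours, the carbonyl carbon of an acetyl group and N7. N7 bears the positive charge and has three neighbours: N1, the carbon of a methyl group and C3. C3 is a methylene end with two hydrogens, joined to N7 by a double bond. The alkyne `[CH:6]#[C:4]c1ccccn1` has its triple bond at the end of the molecule. C4 bears a pyridine ring, attached through the ring carbon next to the ring nitrogen, and C6 bears one hydrogen. The new bond C3-C4 joins the methylene carbon to the carbon that bears the pyridine ring, and the new bond N1-C6 joins the negatively charged nitrogen to the terminal alkyne carbon. The product `CC(=O)[N:1]1[CH:6]=[C:4](c2ccccn2)[CH2:3][N:7]1C` is neutral and contains a new five-membered ring of N1, N7, C3, C4 and C6; C3 is now a ring methylene between N7 and C4, and C6 bears its hydrogen and N1. The two barriers told here count from the separated molecules; in this class two molecules meet at the saddle point; all at B3LYP-D3(BJ)/def2-SVP in the gas phase, the geometries and harmonic frequencies too. The energy that vibrations keep at absolute zero, the zero-point energy, differs between starting point and saddle point: that difference is added to the electronic barrier. In electronic energy the barrier is 3.5 kcal/mol, with zero-point energy 4.4 kcal/mol: this step's correction comes to +0.9 kcal/mol. 65 steps counted for the class: a median correction of +1.0 kcal/mol, four in five between +0.7 kcal/mol and +1.2 kcal/mol; this step's correction lies inside that range. For a further step of the class: its electronic barrier plus 1.0 kcal/mol, margin 0.3 kcal/mol: enough in at least four of five counted steps. 3.5 kcal/mol plus 1.0 kcal/mol makes 4.5 kcal/mol; computed: 4.4 kcal/mol; the gap, 0.1 kcal/mol, lies inside the margin.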